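`[CH:8]#[N+:7][O-:2].N#CC[N:5]=[CH2:4]>>N#CC[N:5]1[CH:8]=[N:7][O:2][CH2:4]1`

`C[C:8]#[N+:7][O-:2].N#CC[N:5]=[CH2:4]>>C[C:8]1=[N:7][O:2][CH2:4][N:5]1CC#N`

The pair shown is made of two reactions of a single class: from left to right as drawn, a 1,3-dipolar cycloaddition of a nitrile oxide to an imine each time.

The single change between the two reactions is one group: the hydrogen member carries a hydrogen atom where the methyl member carries a methyl group. In each member the left-hand side holds two molecules: a nitrile oxide with the chain C8, N7, O2, and an imine with the double bond N5-C4, a cyanomethyl group on N5 and a methylene end at C4. The right-hand side holds one molecule, whose five-membered ring runs C8, N7, O2, C4, N5. This ring contains two bonds that the left-hand side does not have: C8-N5 and O2-C4. The bond C8-N7, triple on the left-hand side, is double on the right-hand side, and N5-C4 drops to a single bond. The formal charges on N7 and O2 are gone. On both sides the changed group sits directly on C8, an atom whose bonds change.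

The level B3LYP-D3(BJ)/def2-SVP and electronic energy are common to the four reaction energies; the four numbers rest on the structures optimised in the gas phase; either member's reaction energy is a difference between the separate, relaxed molecules of the two sides: right-hand side less left-hand side; a difference of 1.0 kcal/mol or less is too close to call; above that, the lower reaction energy is the more negative or less positive one.

Taken in the gas phase, the reaction energy is -40.0 kcal/mol in the hydrogen member's case and -41.2 kcal/mol in the methyl member's, so that the methyl member lies 1.2 kcal/mol lower.

For the reaction energy in a conductor-like polarizable continuum model of acetonitrile the calculation returns -40.4 kcal/mol for the hydrogen member and -40.5 kcal/mol for the methyl member: a difference of 0.1 kcal/mol, too close to call.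

The difference, the methyl member's reaction energy less the hydrogen member's, is what a formal exchange would cost or give: the methyl member's reaction forwards together with the hydrogen member's backwards.

The hydrogen member's reaction energy shifts by -0.4 kcal/mol between the gas phase and the conductor-like model of acetonitrile; the methyl member's shifts by +0.7 kcal/mol; with its sign, the difference is -1.2 kcal/mol before and -0.1 kcal/mol after the change, 1.1 kcal/mol apart.

In this class, where 79 pairs of 66 reactions are counted, the median shift of a reaction energy is 0.7 kcal/mol in size, the median change of a difference 0.8 kcal/mol; eight in ten differences change by 1.4 kcal/mol or less; a lower member is named in the gas phase in 66 pairs; in the conductor-like model of acetonitrile that member stays lower in 65, gives way in none, and the call is too close in 1; that count includes this pair.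

For a pair of the class that was not counted, estimate the difference in the conductor-like model of acetonitrile by the one in the gas phase; eight times out of ten the two lie within 1.4 kcal/mol; in 65 of the 66 ranked pairs the lower member stays the same; here the difference is no steadier than a single reaction energy, whose median shift is 0.7 kcal/mol against 0.8 kcal/mol; whether the continuum model is right in itself, these counts do not say.

In this pair the difference changes by 1.1 kcal/mol, within the rule's 1.4 kcal/mol; the ranking that can be given in the gas phase, with the methyl member lower, is too close to call in the conductor-like model of acetonitrile.

How often such an estimate holds was counted on some computed cases of the class; for further cases it may hold less often.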